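`C=[C:5]([C:4]#N)[CH:3](N)[NH2:1]`

The reacting atoms N1, C3, C5 and C4 form a ring of four atoms at the transition state. Inside this ring N1-C4 forms, C5-C4 breaks, C3-N1 breaks, and C3-C5 rises to a double bond. The cyano group thus moves intact from C5 to N1, and N1 leaves C3 with it. The hydrogen member runs `C=[C:5]([C:4]#N)[CH:3](N)[NH2:1]>>C=[C:5]=[CH:3]N.N#[C:4][NH2:1]`, and the amino member runs `C=[C:5]([C:4]#N)[CH:3](N)[NH:1]N>>C=[C:5]=[CH:3]N.N#[C:4][NH:1]N`. In the hydrogen member N1 bears two hydrogens; in the amino member an amino group replaces one of them. C3 carries a further amino group in both members, and that group stays on C3. The varied group therefore sits directly on a reacting atom, one that gains a bond to C4 and loses its bond to C3.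

What does the added amino group do to the barrier? Which of the bonds at N1 has come further at the transition state, and where does C5-C4 stand next to them? Does the change reach the distances in the ring and the energy of the whole step?

Energies come next: energies are given in electronic energy at ωB97M-V/def2-TZVP//B3LYP-D3(BJ)/def2-SVP in the gas phase, unless something else is named, and a barrier is counted from the minimum at the reactant end of the path. For the barrier of this step, from the hydrogen member to the amino member the barrier in electronic energy above the minimum at the reactant end of the path at ωB97M-V/def2-TZVP//B3LYP-D3(BJ)/def2-SVP in the gas phase goes down by 1.7 kcal/mol, from 70.3 kcal/mol to 68.6 kcal/mol.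

Each bond at the transition state is judged by its change in bond order, and by bond order is meant the Wiberg bond order in the IAO basis, at B3LYP-D3(BJ)/def2-SVP. Start with the two bonds at N1, where the group was changed: C3-N1 breaks and N1-C4 forms. C3-N1 and N1-C4 are about equally far along at the transition state of the hydrogen member, and at the transition state of the amino member, C3-N1 and N1-C4 are about equally far along. The other breaking bond is C5-C4, which links two carbon atoms of the ring. N1-C4 is further along than C5-C4 at the transition state of the hydrogen member, and at the transition state of the hydrogen member, C3-N1 is further along than C5-C4. In the second structure, at the transition state of the amino member, C5-C4 is less advanced than N1-C4, and at the transition state of the amino member, C5-C4 is less advanced than C3-N1.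

The optimised structures show N1-C4 at 1.55 Å and C5-C4 at 1.53 Å and C3-N1 at 2.15 Å at the transition state of the hydrogen member, and N1-C4 at 1.53 Å and C5-C4 at 1.54 Å and C3-N1 at 2.24 Å at the transition state of the amino member. Side by side, the two members are about the same in the N1-C4 distance, the C5-C4 distance, the mean share of their change in bond order that the three forming and breaking bonds have made and the synchronicity, all at the transition state. Along the path, the transition state is central in both members. At the end of the step, the reaction energy in electronic energy between the minima at the two ends of the path at ωB97M-V/def2-TZVP//B3LYP-D3(BJ)/def2-SVP in the gas phase for the amino member, 34.6 kcal/mol, is higher than that for the hydrogen member, 28.5 kcal/mol. For the breaking bond at N1, C3-N1 at the transition state of the amino member, 2.24 Å, is longer than that bond at the transition state of the hydrogen member, 2.15 Å.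

How does the C3-N1 distance at the transition state go with the barrier in this pair?

In this pair the lower barrier in electronic energy above the minimum at the reactant end of the path at ωB97M-V/def2-TZVP//B3LYP-D3(BJ)/def2-SVP in the gas phase goes with the longer C3-N1 distance at the transition state.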